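`C/[N:2]=[N+:6](\C)[N-:7]C1CC1.FC[C:3]#[CH:1]`

The ring of reacting atoms at the saddle point has five members, N2, N6, N7, C1 and C3, and all five carry their labels in the reaction as drawn: `C/[N:2]=[N+:6](\C)[N-:7]C1CC1.FC[C:3]#[CH:1]>>C[N:2]1[N:6](C)[N:7](C2CC2)[CH:1]=[C:3]1CF`. As drawn, from left to right, this step is a 1,3-dipolar cycloaddition of an azimine to an alkyne.

On the left stand two molecules. The azimine `C/[N:2]=[N+:6](\C)[N-:7]C1CC1` is a chain of three nitrogens, N2, N6 and N7. N2 carries a methyl group and is double-bonded to N6. N6 carries the formal plus charge and a methyl group of its own, and a single bond joins it to N7. N7 carries the formal minus charge and a cyclopropyl group, a three-membered carbon ring that stands unchanged in the product as drawn. The alkyne `[CH:1]#[C:3]CF` has a triple bond between C3 and C1. C1 is the terminal carbon and bears one hydrogen, and C3 bears a fluoromethyl group.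

The two ends of the nitrogen chain are the atoms that bond to the alkyne carbons. Two bonds form: N2-C3 joins the end nitrogen with the methyl group to the carbon with the fluoromethyl group, and N7-C1 joins the end nitrogen with the cyclopropyl group to the carbon with the hydrogen. N2-N6 drops to a single bond. C3-C1 drops to a double bond.

In the product `C[N:2]1[C:3](CF)=[CH:1][N:7](C2CC2)[N:6]1C` the new bonds close a ring of three nitrogens in a row and two carbons. The drawn product has no formal charges, each of the three nitrogens bears three single bonds, C3 keeps its fluoromethyl group and C1 its hydrogen.

In this class two molecules meet at the saddle point; level, geometries and harmonic frequencies: B3LYP-D3(BJ)/def2-SVP, gas phase; both barriers count from the separated molecules. Vibrations keep half a quantum each even at absolute zero: the zero-point energy; its change on the way to the saddle point goes into the barrier. A correction of +1.2 kcal/mol leads from 9.8 kcal/mol in electronic energy to 11.0 kcal/mol with zero-point energy. Four in five of 338 counted reactions of the class show a correction from +0.7 kcal/mol to +1.3 kcal/mol, median +1.0 kcal/mol. What to try on a further reaction of the class: add 1.0 kcal/mol, allow a margin of 0.3 kcal/mol; at least four cases in five stayed inside that. 9.8 kcal/mol plus 1.0 kcal/mol makes 10.8 kcal/mol; computed: 11.0 kcal/mol; the gap, 0.2 kcal/mol, lies inside the margin.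

How often such an estimate holds was counted on some computed cases of the class; for further cases it may hold less often.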